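The two partners are both cumulated systems. In `O=[C:9]=[NH:1]` the carbon C9 stands between an oxygen and the nitrogen N1, which carries one hydrogen. In `C=[C:2]=[N:4][NH2:7]` the carbon C2 stands between a terminal methylene group and the nitrogen N4, and N4 is joined to the amino nitrogen N7, which carries H7. The product `[H]/[N:7]=[N:4]/[C:2](=C)[C:9](=O)[NH2:1]` shows what has to happen. C9-C2 forms and joins the two molecules. N1-H7 forms, and N7-H7 breaks, so that H7 passes from one partner to the other. As drawn, C9-N1 drops to a single bond, C2-N4 drops to a single bond, and N4-N7 rises to a double bond. The methylene group on C2 and the oxygen on C9 keep their double bonds. The reacting atoms C9, C2, N4, N7, H7 and N1 form a ring of six atoms at the transition state.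

The forecaster reasoned that C9 is strongly electrophilic and that the amino-substituted N4 pushes electron density into C2. From this it expected the carbon-carbon bond to come first. The forecaster argued that this bond would build negative charge on N1 and positive charge on the nitrogen chain, so that H7 would move over only afterwards. The hydrogen shift was thought to be a consequence of the carbon-carbon bond, and its completion was expected to come beyond the saddle point. The forecaster concluded that the path should run in two stages through one transition state. For the height of the barrier the forecaster judged the nucleophile weak, and it thought the electrophile excellent and the cyclic relay of the hydrogen well arranged. The transition state was expected to be central.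

Two conventions come before the numbers: barriers are counted from the complex of the two partners; unless something else is named they are given in electronic energy, in the gas phase, at B3LYP-D3(BJ)/def2-SVP. Further, by bond order is meant the Wiberg bond order in the IAO basis.

The top of the path is the place to look at all three bonds that form or break as drawn: at 43% of the stretch of the path in which the bonds change the electronic energy at B3LYP-D3(BJ)/def2-SVP in the gas phase is 22.4 kcal/mol above the complex of the two partners, with C9-C2 at 1.95 Å (bond order 0.41), N1-H7 at 1.74 Å (0.14), N7-H7 at 1.06 Å (0.75). The climb to this point is a barrier of 22.4 kcal/mol in electronic energy above the complex of the two partners at B3LYP-D3(BJ)/def2-SVP in the gas phase. On the same geometry the second method yields a barrier of 29.5 kcal/mol in electronic energy above the complex of the two partners at ωB97M-V/def2-TZVP//B3LYP-D3(BJ)/def2-SVP in the gas phase. As to the height, the blind forecast of 23.0 kcal/mol for the barrier in electronic energy above the complex of the two partners at B3LYP-D3(BJ)/def2-SVP in the gas phase came out 0.6 kcal/mol too high, which counts as a hit. On where the saddle point lies: the blind forecast that the transition state would be central does not hold: judged by how far the bond changes have come, the transition state is early.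

Beyond the top, what remains to be asked is where H7 stands between its two nitrogens. The calculation finds that at 74% of the stretch of the path in which the bonds change the electronic energy at B3LYP-D3(BJ)/def2-SVP in the gas phase is 13.5 kcal/mol above the complex of the two partners, with C9-C2 at 1.67 Å (bond order 0.77), N1-H7 at 1.43 Å (0.38), N7-H7 at 1.21 Å (0.53). The sequence of the bonds is settled by their course over the whole stretch, and the blind forecast that C9-C2 would change before N1-H7 along the path holds: along the path N1-H7 lags behind C9-C2. The forecast that the path would run in two stages does not hold: along the path the bonds change in one stage.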